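`C[C:8](O)=[O:5].N[C:12](O)=[O:6]>>C[C:8]1(O)[O:6][C:12](N)(O)[O:5]1` is the first reaction, and its four labelled atoms make up two carbonyl groups. C8 is the carbonyl carbon of acetic acid, `C[C:8](O)=[O:5]`; it bears a methyl group, a hydroxyl group and the doubly bonded oxygen O5. C12 is the carbonyl carbon of carbamic acid, `N[C:12](O)=[O:6]`; it bears an amino group, a hydroxyl group and the doubly bonded oxygen O6. Each labelled carbon starts with three neighbours and each labelled oxygen with one. The carbon of each carbonyl group is joined to the oxygen of the other. C8-O6 forms, which ties the carbon of acetic acid to the oxygen of carbamic acid. O5-C12 forms, which ties the oxygen of acetic acid to the carbon of carbamic acid. C8-O5 drops to a single bond, and C12-O6 drops to a single bond likewise. Two bonds form, and two double bonds become single. At the saddle point the reacting atoms C8, O6, C12 and O5 form a ring of four atoms. The product `C[C:8]1(O)[O:6][C:12](N)(O)[O:5]1` is one molecule. It holds a ring of four members in which carbon and oxygen alternate. C8 now has four neighbours: the methyl group, the hydroxyl group, O5 and O6. C12 has four too: the amino group, the hydroxyl group, O5 and O6. New at the end are the ring and two carbons with four single bonds each; gone are the two carbonyl groups. The methyl group, the amino group and the two hydroxyl groups pass through unchanged.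

`[H]/N=[C:10](\C)[O:9][N:7]=[C:1](C)C>>[H]/N=[C:10](\C)[N+:7]([O-:9])=[C:1](C)C` is the second reaction, with one molecule on each side. The reactant `[H]/N=[C:10](\C)[O:9][N:7]=[C:1](C)C` is the oxime of acetone whose oxygen carries an imidoyl group. C1 is the oxime carbon; it bears two methyl groups and a double bond to N7. N7 is the oxime nitrogen, singly bonded to O9. O9 is the bridge between N7 and C10. C10 is the imidoyl carbon; it bears a methyl group, a doubly bonded nitrogen that carries one hydrogen, and O9. C10-N7 forms and C10-O9 breaks. The imidoyl carbon moves from the oxygen to the neighbouring nitrogen, while O9 stays attached to N7. In the product `[H]/N=[C:10](\C)[N+:7]([O-:9])=[C:1](C)C`, a nitrone, N7 has three neighbours, C1, C10 and O9, and a formal positive charge. O9 has N7 alone for a neighbour and a formal negative charge. The double bond between C1 and N7 is drawn on both sides of the arrow, and so is the double bond from C10 to its unlabelled nitrogen. New at the end are a carbon-nitrogen bond and a pair of formal charges; gone is the link from the imidoyl carbon to oxygen.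

Read off the drawings, the two reactions are alike in several points. In each, a carbon that bears a methyl group and a double bond to a heteroatom receives a new bond to a heteroatom, and in each an oxygen is among the labelled atoms. They part in others. The first reaction forms two bonds and closes a ring; the second reaction forms one bond, breaks one, and has no ring on either side. The first reaction gives up two double bonds and ends without formal charges; the second reaction keeps its two double bonds and ends with two formal charges. Counting what goes in and which atoms take part, two molecules go into the first reaction, one into the second reaction; in neither is a hydrogen among the atoms whose bonds form or break.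

All barriers here stand at ωB97M-V/def2-TZVP on geometries from B3LYP-D3(BJ)/def2-SVP in the gas phase; the first reaction's barriers are counted from the separated molecules, the second's from the minimum at the reactant end of the path. Temperature 298.15 K; zero-point and thermal terms from a frequency calculation at B3LYP-D3(BJ)/def2-SVP. The barrier of the first reaction, kind by kind, in kcal/mol: 44.0 (electronic energy), 44.9 (with zero-point energy), 43.9 (enthalpy), 58.3 (free energy, harmonic, 1 atm), 56.5 (free energy, low modes after Grimme, 1 M). The barrier of the second reaction, kind by kind, in kcal/mol: 51.9 (electronic energy), 50.0 (with zero-point energy), 50.0 (enthalpy), 50.1 (free energy, harmonic, 1 atm), 50.0 (free energy, low modes after Grimme, 1 M). From 1 atm to 1 M: the first reaction's free-energy barrier, in which two molecules become one saddle point, falls by 1.9 kcal/mol at 298.15 K (RT ln 24.46); the second reaction's, in which one species goes in, stays as it is. The low modes' treatment after Grimme moves the first reaction's barrier by about +0.1 and the second's by about -0.2 kcal/mol in the last step, apart from the standard state.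

For the pair of acids and the lone imidate the calculation finds that from enthalpy to free energy (harmonic, 1 atm) the first reaction's barrier shifts by +14.4 and the second reaction's by +0.1 kcal/mol; 14.3 kcal/mol lies between the two steps, and the higher one is the first reaction's. Two molecules, held through C8-O6 and O5-C12, the bonds that form, are one structure at the saddle point. The first reaction: translation +10.8, rotation +5.8, vibrations -2.2 kcal/mol: together the step of +14.4 kcal/mol from enthalpy to free energy (harmonic, 1 atm). One molecule, in which C10 passes from O9 to N7, is still one structure at its saddle point. Of the second reaction's step of +0.1 kcal/mol from enthalpy to free energy (harmonic, 1 atm), translation gives 0.0, rotation 0.0, the vibrations +0.1 kcal/mol. Side by side, of the two steps from enthalpy to free energy, the motion of whole molecules (translation and rotation) gives +16.6 in the first reaction and 0.0 kcal/mol in the second reaction: in the first reaction the vibrations give back a part of what the lost motion costs. With two acids on one hand and a single imidate on the other, as in 100 of 100 pairs of this kind, the reaction from two molecules has the higher step from enthalpy to free energy. Where two molecules must meet, the saddle point has less freedom of motion than the separate molecules; the entropy lost, times the temperature, adds to the free-energy barrier. Regarding the closure of the ring from the two acids, among the 346 reactions from two molecules, with no hydrogen among the atoms whose bonds form or break, whose changing bonds close a ring of four, the step from enthalpy to free energy (harmonic, 1 atm) has a median of +13.6 and its first and last tenth at +12.3 and +14.9 kcal/mol: the first reaction's, +14.4 kcal/mol, lies between these two tenths. Turning to the shift within one molecule, among the 9,126 reactions from one molecule the step from enthalpy to free energy (harmonic, 1 atm) has a median of +0.4 and its first and last tenth at -0.7 and +1.7 kcal/mol: the second reaction's, +0.1 kcal/mol, lies between these two tenths. Placing the ring closure next to the shift, in electronic energy the second reaction's barrier is the higher by 7.9 kcal/mol; in free energy (low modes after Grimme, 1 M) the first reaction's is, by 6.5 kcal/mol: the order has turned round.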